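Which groups sit on the reacting atoms of `CC(=O)[N-:9][N+:8](C)=[CH2:2].C/[CH:4]=[CH:5]/C#N>>CC(=O)[N:9]1[N:8](C)[CH2:2][C@H:4](C)[C@H:5]1C#N`? In the left-hand molecule an acetyl group stands on N9, which carries the formal negative charge and is bonded to N8. N8 carries the formal positive charge and a methyl group, and it is doubly bonded to C2, a methylene end with two hydrogens and no other group. In the right-hand molecule a methyl group stands on C4 and a cyano group on C5. Each of these two carbons also bears one hydrogen, and the two groups lie trans across the double bond between C4 and C5.

As drawn, from left to right, this step is a 1,3-dipolar cycloaddition of an azomethine imine to an alkene.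

Which atoms meet? The azomethine imine offers a chain of three atoms, C2, N8 and N9, with C2 and N9 as its ends. The alkene offers its two carbons. The methylene end C2 meets C4, the carbon with the methyl group, and C2-C4 forms. The acetyl-bearing N9 meets C5, the carbon with the cyano group, and N9-C5 forms in the same step.

What becomes of the two double bonds? C2-N8 drops to a single bond, and C4-C5 drops to a single bond.

What is new in the product? It has a five-membered ring of N9, N8, C2, C4 and C5, and neither nitrogen carries a formal charge. C4 now bears its methyl group and C5 its cyano group as ring stereocentres, each with one hydrogen, and N9 keeps the acetyl group.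

Both barriers are electronic energies in the gas phase, counted from the separated molecules, on geometries from B3LYP-D3(BJ)/def2-SVP.

At B3LYP/def2-SVP this step's barrier is 14.7 kcal/mol, at B3LYP-D3(BJ)/def2-SVP 4.5 kcal/mol: a move by -10.2 kcal/mol.

Over 95 steps of the class, computed alike, that change has a median of -9.6 kcal/mol; its middle eight tenths run from -10.3 kcal/mol to -8.2 kcal/mol: this step lies inside that span.

What to allow for on a next step of this class computed alike: 1.4 kcal/mol around the barrier at B3LYP/def2-SVP with the class's median added, as in eight of ten or more of these steps.

For this step the sum is 5.1 kcal/mol and the barrier at B3LYP-D3(BJ)/def2-SVP 4.5 kcal/mol: 0.6 kcal/mol apart, within the allowance.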